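The bonds that have to be made and broken can be read from the labelled reaction `CC(=O)[C:9]#[N+:4][N-:2]C.CN(C)C(=O)[C:8]#[CH:3]>>CC(=O)[c:9]1[n:4][n:2](C)[c:8](C(=O)N(C)C)[cH:3]1`. The step drawn here, read from left to right, is a 1,3-dipolar cycloaddition of a nitrile imine to an alkyne. The left side holds two molecules. The nitrile imine `C[N-:2][N+:4]#[C:9]C(C)=O` offers three reacting atoms in a row, C9, N4 and N2, with a triple bond between C9 and N4, a formal positive charge on N4 and a formal negative charge on N2. An acetyl group sits on C9 and a methyl group on N2. The alkyne `[CH:3]#[C:8]C(=O)N(C)C` is terminal: C3 bears a hydrogen atom, and C8 bears a dimethylamide group. The right side holds one neutral molecule, the pyrazole `CC(=O)[c:9]1[cH:3][c:8](C(=O)N(C)C)[n:2](C)[n:4]1`, whose five-membered ring consists of C9, N4, N2, C8 and C3. Two bonds are new on this side. C9-C3 links the acetyl-bearing carbon of the nitrile imine to the hydrogen-bearing carbon of the alkyne, and N2-C8 links the methyl-bearing nitrogen to the amide-bearing carbon. Nothing is broken outright. C9-N4 and C3-C8, each triple on the left, become double bonds when the ring is written with localised bonds. The formal charges on N4 and N2 are gone. Everything here is at B3LYP-D3(BJ)/def2-SVP in the gas phase, the geometries and harmonic frequencies too; a reaction energy here is the product side's energy less the reactant side's, taken between the separate, relaxed molecules of the two sides; throughout this class two molecules become one. A correction of +6.2 kcal/mol leads from this step's reaction energy of -117.1 kcal/mol in electronic energy to -110.9 kcal/mol with zero-point energy. Joining two molecules into one turns part of their free motion into vibrations; each vibration holds zero-point energy even at absolute zero, and the product side carries more of that energy. Taking every class together, over 22,029 computed steps in which two molecules become one, none larger than 28 non-hydrogen atoms, the median correction is +4.5 kcal/mol, four in five from +3.4 kcal/mol to +5.6 kcal/mol; where no class is known, add 4.5 kcal/mol to the electronic reaction energy and keep a margin of 1.1 kcal/mol. That margin comes from the classes counted, most of them cycloadditions, and holds less often outside them. Among 384 counted steps of this class the median correction is +5.8 kcal/mol; +5.3 kcal/mol to +7.0 kcal/mol holds four in five; the step told here stands inside that range. The class's rule gives a further step's reaction energy with zero-point energy as its electronic reaction energy plus 5.8 kcal/mol, give or take 1.2 kcal/mol, that range's farthest reach from its median; neither margin says how accurate a reaction energy is at this level: each measures the spread of the correction. Worked on this step, the rule by the count of molecules gives -112.6 kcal/mol; computed: -110.9 kcal/mol; 1.7 kcal/mol apart, outside the count's margin of 1.1 kcal/mol. The class's rule, worked likewise: -117.1 kcal/mol plus 5.8 kcal/mol gives -111.3 kcal/mol, 0.4 kcal/mol from the computed -110.9 kcal/mol, inside the class's margin of 1.2 kcal/mol; the nearer estimate is the class's.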